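Start with what the forecaster could see, and what it could not. Put yourself in its place: you get the structures, the bonds that change, the level and the medium, and you get none of the calculation's numbers. Here is the step as you would meet it: `CCC(=O)[N-:6][N+:8](C)=[CH2:1].CO[CH:3]=[CH2:4]>>CCC(=O)[N:6]1[N:8](C)[CH2:1][C@@H:3](OC)[CH2:4]1`. As drawn, from left to right, this step is a 1,3-dipolar cycloaddition of an azomethine imine to an alkene. Partner A is `[CH2:1]=[N+:8](C)[N-:6]C(=O)CC`, which bears C1, N6 and N8, and partner B is `[CH2:4]=[CH:3]OC`, which bears C3 and C4. Read the drawing first. C1-C3 forms and N6-C4 forms. The product carries a five-membered ring with the two nitrogens bonded to each other.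

What would you make of that? The forecaster reasoned that N6 and C4 should both be nucleophilic ends, a mismatched pairing that should push the barrier up. It expected the reactive dipole and the good alkene partner to hold that climb down again. The forecaster reasoned that early growth of N6-C4 would put positive character on C3, next to the methoxy oxygen that could stabilize it. Growth of C1-C3 should instead leave that character on the unstabilized C4. The forecaster concluded that N6-C4 should be clearly more advanced at the transition state and that C1-C3 should lag. The forecaster judged that the ring would still be far from closed there, and that the transition state should therefore be central.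

Now take the items one at a time. The saddle point carries a single imaginary frequency of 423i cm-1, and along the path the bonds change in one stage. How high is it? Here the level is ωB97M-V/def2-TZVP//B3LYP-D3(BJ)/def2-SVP in the gas phase, energies are told in electronic energy and a barrier is measured from the complex of the two partners, save where something else is named. In the calculation, the barrier in electronic energy above the complex of the two partners in the gas phase, always with the saddle point and the minima on both sides as optimised at B3LYP-D3(BJ)/def2-SVP, comes to 15.6 kcal/mol at B3LYP-D3(BJ)/def2-SVP, 14.5 kcal/mol at B3LYP-D3(BJ)/6-31G(d), 17.8 kcal/mol at M06-2X/6-311+G(d,p), 17.4 kcal/mol at ωB97X-D/def2-SVP and 18.4 kcal/mol at ωB97M-V/def2-TZVP. The blind forecast of 13.0 kcal/mol for the barrier in electronic energy above the complex of the two partners at ωB97M-V/def2-TZVP//B3LYP-D3(BJ)/def2-SVP in the gas phase was 5.4 kcal/mol too low. Past the saddle point comes a reaction energy of -38.8 kcal/mol in electronic energy between the minima at the two ends of the path at ωB97M-V/def2-TZVP//B3LYP-D3(BJ)/def2-SVP in the gas phase.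

What does it cost to bring the partners into that geometry? Here the electronic distortion energy of partner A at B3LYP-D3(BJ)/def2-SVP in the gas phase, 18.1 kcal/mol, is larger than that of partner B, 12.9 kcal/mol. Set beside those costs stands an electronic interaction energy of -19.9 kcal/mol between the two distorted partners at the transition state at B3LYP-D3(BJ)/def2-SVP in the gas phase. The frontier orbitals come next: the gap from the HOMO of partner A to the LUMO of partner B at B3LYP-D3(BJ)/def2-SVP, 6.9 eV, is larger than the gap from the HOMO of partner B to the LUMO of partner A at B3LYP-D3(BJ)/def2-SVP, 4.6 eV.

Now look at the two new bonds themselves. The optimised structure has a C1-C3 distance of 2.11 Å at the transition state. The forecast of 2.45 Å for C1-C3 was 0.34 Å too long. The other new bond comes in with an N6-C4 distance of 2.32 Å. The forecast of 2.15 Å for N6-C4 was 0.17 Å too short. For scale, look ahead to the ring: the path ends with a C1-C3 distance of 1.54 Å at the product end of the path and an N6-C4 distance of 1.47 Å.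

How far have these bonds come? The bond orders are of Wiberg's kind, in the IAO basis and the charges are IAO charges, at B3LYP-D3(BJ)/def2-SVP. The saddle point shows a C1-C3 bond order of 0.42 at the transition state and an N6-C4 bond order of 0.29. In the old framework of the partners you read a C1-N8 bond order of 1.32 and a C3-C4 bond order of 1.47. C1-C3 stands at 43% of its change in bond order, and N6-C4 stands at 29% of its change in bond order. The forecast that N6-C4 would be clearly more advanced does not hold: it is C1-C3 that leads. The two forming bonds have made 36% of their change in bond order on average. The blind forecast that the transition state would be central does not hold: this is an early transition state.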